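The two reactants are `C[N-:6][N+:9]#[C:8]C(F)(F)F` and `N#C[C:7](C#N)=[CH2:5]`. In the dipole, a three-atom chain runs from N6 through N9 to C8. N6 bears a methyl group and the formal negative charge, N9 the formal positive charge, and C8 bears the trifluoromethyl group. In the alkene, both cyano groups sit on C7, and C5 is a methylene end with two hydrogens. The chain of the dipole and the two alkene carbons can close to a five-membered ring, and the alkene can be oriented in two ways.

On the substituted carbon at carbon path, C8-C7 forms and N6-C5 forms. The product is `C[N:6]1[CH2:5][C:7](C#N)(C#N)[C:8](C(F)(F)F)=[N:9]1`, in which the dicyano carbon stands next to the carbon that bears the trifluoromethyl group. On the substituted carbon at nitrogen path, C8-C5 forms and N6-C7 forms. The product is `CN1N=C(C(F)(F)F)CC1(C#N)C#N`, in which the dicyano carbon stands next to the methylated nitrogen. In both paths the reacting atoms form a ring of five atoms at the transition state, the C8-N9 triple bond drops to a double bond, and the double bond of the alkene drops to a single bond.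

What would one expect from the structures alone? The forecaster reasoned that the alkene would act as a strong electron acceptor, so that the filled orbital of the dipole and the empty orbital of the alkene should govern the pairing. The forecaster thought that the filled orbital of the dipole would be weighted toward its carbon end, even with the trifluoromethyl group attached. The forecaster argued that the empty orbital of the alkene would be concentrated on the methylene carbon, which should also be the open end for approach. Pairing the largest coefficients should then join C8 to C5 and N6 to C7. The other orientation was expected to mismatch orbital weights and charges alike, and it should bring the trifluoromethyl group close to the two cyano groups. The forecaster expected that the path with the substituted carbon at nitrogen would have the lower barrier.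

A word on conventions comes before any energy: what follows is electronic energy at ωB97M-V/def2-TZVP on geometries from B3LYP-D3(BJ)/def2-SVP in the gas phase wherever nothing else is named, with each barrier counted from the separated molecules. On the order of the two barriers, the blind forecast that the substituted carbon at nitrogen path would have the lower barrier holds: the barrier in electronic energy above the separated molecules at ωB97M-V/def2-TZVP//B3LYP-D3(BJ)/def2-SVP in the gas phase on the substituted carbon at carbon path, 3.4 kcal/mol, is higher than that on the substituted carbon at nitrogen path, -1.4 kcal/mol. For the size of the separation, the blind forecast of 3.0 kcal/mol for the gap by which the substituted carbon at nitrogen path would lie below the other, both barriers taken in electronic energy above the separated molecules at ωB97M-V/def2-TZVP//B3LYP-D3(BJ)/def2-SVP in the gas phase, came out 1.8 kcal/mol too small, which counts as a hit. The difference as computed is plain: the barrier in electronic energy above the separated molecules at ωB97M-V/def2-TZVP//B3LYP-D3(BJ)/def2-SVP in the gas phase of the substituted carbon at nitrogen path lies 4.8 kcal/mol below that of the substituted carbon at carbon path. In terms of the fork, the substituted carbon at nitrogen path is favoured over the substituted carbon at carbon path, of the paths computed. On the product side, the reaction energy in electronic energy between the separate, relaxed molecules of the two sides at ωB97M-V/def2-TZVP//B3LYP-D3(BJ)/def2-SVP in the gas phase on the substituted carbon at nitrogen path, -66.9 kcal/mol, is lower than that on the substituted carbon at carbon path, -64.1 kcal/mol.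

The next question is what sets the two saddle points apart. For the quantities used here, by bond order is meant the Wiberg bond order in the IAO basis, by charge the IAO charge, at B3LYP-D3(BJ)/def2-SVP. As to position on the reaction coordinate, the transition state is early in both paths. How far the new bonds have come can be set side by side: the mean share of their change in bond order that the two forming bonds have made at the transition state of the substituted carbon at carbon path, 24%, is larger than that at the transition state of the substituted carbon at nitrogen path, 15%. The evenness of the bond changes is given by the synchronicity: the synchronicity at the transition state of the substituted carbon at nitrogen path, 0.48, is smaller than that at the transition state of the substituted carbon at carbon path, 0.75. Within the substituted carbon at nitrogen path the two new bonds can be told apart: C8-C5 is further along than N6-C7 at the transition state of the substituted carbon at nitrogen path.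

The charges on the two ends of the dipole remain. At the nitrogen end, the charge on N6 at the transition state of the substituted carbon at carbon path, -0.14 e, and that at the transition state of the substituted carbon at nitrogen path, -0.13 e, are about the same. At the carbon end, the charge on C8 at the transition state of the substituted carbon at carbon path, -0.02 e, is more positive than that at the transition state of the substituted carbon at nitrogen path, -0.08 e. Which charge on C8 goes with the lower barrier in this pair? In this pair the lower barrier in electronic energy above the separated molecules at ωB97M-V/def2-TZVP//B3LYP-D3(BJ)/def2-SVP in the gas phase goes with the more negative charge on C8 at the transition state.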